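Which bonds have to be made and broken in `C[C:9]([CH:2]=[CH2:8])=[CH2:3].O=[N+]([O-])[C:4]#[C:1]C(F)(F)F>>C[C:9]1=[CH:2][CH2:8][C:1](C(F)(F)F)=[C:4]([N+](=O)[O-])[CH2:3]1`? Two bonds form, C8-C1 and C3-C4. In the drawing no bond breaks; what you see are changes of order. C8-C2 drops to a single bond, C9-C3 drops to a single bond, C2-C9 rises to a double bond, and C1-C4 drops to a double bond.

Where do those atoms sit? C8 and C3 are the two methylene ends of `[CH2:8]=[CH:2][C:9](=[CH2:3])C`, which carries its methyl group on C9. C1 and C4 are the two alkyne carbons of `O=[N+]([O-])[C:4]#[C:1]C(F)(F)F`: C1 bears the trifluoromethyl group and C4 the nitro group. Trace the new bonds round and you reach the ring of `C[C:9]1=[CH:2][CH2:8][C:1](C(F)(F)F)=[C:4]([N+](=O)[O-])[CH2:3]1`, six atoms running C9, C2, C8, C1, C4, C3, with the trifluoromethyl group and the nitro group on the double bond C1-C4. The step drawn here, read from left to right, is a Diels-Alder reaction with an alkyne as the dienophile.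

At the saddle point the reacting atoms form a ring of six atoms. The saddle point and the minima on both sides were optimised at B3LYP-D3(BJ)/def2-SVP in the gas phase, and every other level here is a single point on those same geometries. So what do you want to know? How high is the barrier at each level, how far does the number shift from the geometry's own level to each of the others, and what reaction energy does each level give? The level is B3LYP-D3(BJ)/def2-SVP in the gas phase, the energies are given in electronic energy and a barrier is counted from the separated molecules, unless something else is named.

Start with the shifts, one level at a time. What does a single point at the first of the other two levels do to the barrier? With B3LYP-D3(BJ)/def2-SVP as the reference, M06-2X/6-31G(d)//B3LYP-D3(BJ)/def2-SVP gives a barrier, counted from the separated molecules, that is 2.6 kcal/mol higher, in electronic energy in the gas phase. And the second? With B3LYP-D3(BJ)/def2-SVP as the reference, ωB97X-D/def2-TZVP//B3LYP-D3(BJ)/def2-SVP gives a barrier, counted from the separated molecules, that is 6.8 kcal/mol higher, in electronic energy in the gas phase.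

Now you can write down the barriers themselves, taking the levels in the same order and putting the geometry's own level at the head. Level after level on the same structures (the saddle point and the minima on both sides, from B3LYP-D3(BJ)/def2-SVP), the barrier in electronic energy above the separated molecules in the gas phase reads 2.8 kcal/mol at B3LYP-D3(BJ)/def2-SVP, 5.4 kcal/mol at M06-2X/6-31G(d) and 9.6 kcal/mol at ωB97X-D/def2-TZVP.

One question is left: what lies between the separate molecules on the left of the arrow and the ring on the right? Here again you go level by level. The calculation starts you off with a reaction energy of -88.3 kcal/mol at B3LYP-D3(BJ)/def2-SVP in the gas phase, in electronic energy, between the separate, relaxed molecules of the two sides. Next you write down a reaction energy of -92.3 kcal/mol at M06-2X/6-31G(d)//B3LYP-D3(BJ)/def2-SVP in the gas phase, in electronic energy, between the separate, relaxed molecules of the two sides. To close the list, you have a reaction energy of -85.6 kcal/mol at ωB97X-D/def2-TZVP//B3LYP-D3(BJ)/def2-SVP in the gas phase, in electronic energy, between the separate, relaxed molecules of the two sides.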